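In `CS[C:7](=[S:4])[O:2][CH2:8][CH2:1]O[Si](C)(C)C>>CS[C:7]([SH:4])=[O:2].C[Si](C)(C)O[CH:1]=[CH2:8]`, C8 and C1 are neighbouring methylene carbons: C8 carries O2, and C1 carries H1 and a trimethylsilyloxy group. The step drawn here, read from left to right, is a Chugaev elimination. The reactant is a dithiocarbonate ester: its central carbon C7 holds a methylthio group, a double bond to S4 and a single bond to O2, and O2 links C7 to the two-carbon chain. On the product side stand two separate molecules. One is `CS[C:7](=[O:2])[SH:4]`, in which C7 holds the methylthio group, a double bond to O2 and a single bond to S4, and S4 bears the former H1 as a thiol hydrogen. The other is `[CH2:8]=[CH:1]O[Si](C)(C)C`, a vinyl ether whose carbon C1 bears the trimethylsilyloxy group and whose carbon C8 is a terminal methylene. The new bond is H1-S4: H1 passes from C1 to S4. Two bonds are gone, H1-C1 and C8-O2. C1-C8 rises to a double bond, O2-C7 rises to a double bond, and C7-S4 drops to a single bond. The energies are electronic, in the gas phase; both levels are run on one set of geometries, from B3LYP-D3(BJ)/def2-SVP; a reaction energy is the difference between the separate, relaxed molecules of the two sides. For this step the calculation gives a reaction energy of 2.5 kcal/mol at B3LYP/def2-SVP and of 9.5 kcal/mol at B3LYP-D3(BJ)/def2-SVP; the shift is +7.0 kcal/mol. Among the 148 steps counted for this class, the median shift is +7.6 kcal/mol and eight of ten fall between +5.4 kcal/mol and +10.0 kcal/mol; among those counted, this step lies inside that span. As to a further step of the class, the class's rule gives its reaction energy at B3LYP-D3(BJ)/def2-SVP as the one at B3LYP/def2-SVP plus 7.6 kcal/mol, with a margin of 2.4 kcal/mol (how far the span above reaches from its median); that margin is on the change of level alone. Worked on this step, 2.5 kcal/mol plus 7.6 kcal/mol makes 10.1 kcal/mol, against 9.5 kcal/mol at B3LYP-D3(BJ)/def2-SVP, 0.6 kcal/mol away, inside the margin.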